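How high is the barrier of the step `c1(-c2c(cccc2)OCC)cc(F)c(c(c1)F)NC(=O)c1ccsc1[C@@]([NH+:10]1CCCC1)(OC)[O-:2].c1c[nH:4][c:7](=[O:8])cc1>>C1C[N:10](CC1)[C@@]([OH:2])(OC)c1sccc1C(Nc1c(cc(cc1F)-c1ccccc1OCC)F)=O.c1ccc[n:4][c:7]1[OH:8]`, and how long are the bonds to H10 at its transition state?

The forecaster pictured the pyridone bridging the two charged ends of the substrate. In the drawn structures O2-H4 and H10-O8 form, while N10-H10 and N4-H4 break. The substrate has N10 as a charged ring nitrogen bearing H10, and O2 as a negatively charged oxygen on the neighbouring carbon.

The forecaster argued that separated charges on nearby atoms would be poorly stabilised in the gas phase. It reasoned that the zwitterion should be a high-lying, shallow minimum. Neutralising it should be strongly downhill, even after paying for what the forecaster took, probably wrongly, to be the less favourable tautomer of the shuttle (in the gas phase the free hydroxypyridine is slightly more stable than the pyridone). The step should therefore have an early transition state. The forecaster reasoned that the alkoxide would be the strongest base present and that H4 should run ahead. O8 should then become more basic and pull H10 off the ammonium. The forecaster thought that the geminal oxygens would acidify the ammonium, so this transfer should also be easy. H10 was expected to stand closer to N10 than to O8 at the transition state. The forecaster expected N10-H10 to be stretched beyond its normal length and the new contact to O8 to be long. It assumed that zero-point loss in the moving hydrogens would reduce the barrier. The relay should cost little extra entropy because the partners would be bound beforehand.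

In kind, the step is a proton relay through 2-pyridone that turns a zwitterionic tetrahedral adduct into the neutral one. On the energies, the scale is gas-phase free energy (298 K and 1 atm, low modes treated after Grimme), from the reactant-side minimum; at the reactant end the molecules lie together as a single complex. The origin of structures and energies is OrbMol v2, which is a neural network potential.

Across the step the computation shows a reaction energy that comes to 1.3 kcal/mol from start to end of the path, with the products together as one complex. At this level, the computation does not bear out the guess of a strongly downhill step. For the climb itself it finds a barrier that comes to 4.4 kcal/mol. The blind guess of 3.0 kcal/mol for the barrier proved 1.4 kcal/mol too low. The barrier starts from one arrangement and conformer of the partners, and a lower one is not ruled out.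

Now the geometry. The reactant structure has N10-H10 at 1.04 Å at the path's start and N4-H4 at 1.05 Å at the reactant end of the path. The product structure has O2-H4 at 1.00 Å at the end of the path and H10-O8 at 1.00 Å in the path's last minimum. Around H4, the saddle point shows N4-H4 of length 1.40 Å at the saddle point and O2-H4 at 1.12 Å at the transition state.

GFN2-xTB supplied the bond orders, of Wiberg's kind. On that scale H4 sits between an N4-H4 bond order of 0.31 at the saddle and an O2-H4 bond order of 0.55. In the pyridone ring the computed structure carries an O8-C7 bond order of 1.36. Around H10 the same picture holds an N10-H10 bond order of 0.67 and an H10-O8 bond order of 0.22.

The lengths around H10 answer the second half of the question. On the nitrogen side, the computed structure shows N10-H10 of length 1.11 Å at the saddle. The forecast of 1.18 Å for N10-H10 was 0.07 Å too long. On the oxygen side, the saddle point shows H10-O8 at 1.45 Å at the saddle point. The forecast of 1.40 Å for H10-O8 came out 0.05 Å too short. The potential aims to copy ωB97M-V with def2-TZVPD. To match DFT on similar steps, the energy of the saddle point was lowered by three tenths of a kcal/mol. A hydrogen bond that is not drawn joins a hydrogen on nitrogen of the substrate to O2 at all three points.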